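`COC(=O)[C:6]1=[C:8](CC#N)[CH2:2][S:9](=O)(=O)[CH2:4]1`

Two methylene carbons, C2 and C4, sit on the sulfur atom S9, which also carries two doubly bonded oxygen atoms, in the reaction `COC(=O)[C:6]1=[C:8](CC#N)[CH2:2][S:9](=O)(=O)[CH2:4]1>>COC(=O)[C:6]([C:8](CC#N)=[CH2:2])=[CH2:4].O=[S:9]=O`. The step drawn here, read from left to right, is a cheletropic loss of sulfur dioxide from a 3-sulfolene to a diene.

The reactant `COC(=O)[C:6]1=[C:8](CC#N)[CH2:2][S:9](=O)(=O)[CH2:4]1` is a five-membered ring of one sulfur atom and four carbon atoms. C4 is bonded to C6 and C2 to C8, and the ring double bond joins C6 and C8. C6 bears a methyl ester group. C8 bears a cyanomethyl group, whose methylene carbon links C8 to the cyano group. The first product, `[CH2:2]=[C:8](CC#N)[C:6](=[CH2:4])C(=O)OC`, is an open-chain diene. The second product, `O=[S:9]=O`, is sulfur dioxide, built from S9 and the two oxygen atoms it held in the ring. C2-S9 and C4-S9 break, and S9 keeps no bond to carbon. Every bond of the diene's chain joins atoms already bonded in the ring: C2-C8 rises to a double bond, C4-C6 rises to a double bond, and C8-C6 drops to a single bond. C2 and C4 are the two methylene ends of the diene, and C6 and C8 are its two inner carbons.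

By reaction energy is meant the difference between the separate, relaxed molecules of the two sides; both levels are run on one set of geometries, from B3LYP-D3(BJ)/def2-SVP; all energies are electronic energies in the gas phase. The reaction energy of this step is 3.6 kcal/mol at B3LYP/def2-SVP, 10.3 kcal/mol at B3LYP-D3(BJ)/def2-SVP; the shift is +6.7 kcal/mol. In this class, with 493 steps counted, the shift has its median at +7.6 kcal/mol; +6.3 kcal/mol to +10.1 kcal/mol holds eight of ten; this step is among those counted and lies inside that span. On a further step of the class, its reaction energy at B3LYP/def2-SVP plus 7.6 kcal/mol stands for the one at B3LYP-D3(BJ)/def2-SVP, with a margin of 2.5 kcal/mol, as far as that span reaches from the median; what the margin covers is the shift's spread among the counted steps, not the error of either level. This step by the rule: 3.6 kcal/mol plus 7.6 kcal/mol comes to 11.2 kcal/mol, against 10.3 kcal/mol at B3LYP-D3(BJ)/def2-SVP; the difference, 0.9 kcal/mol, is inside the margin. Oxidised sulfur needs a larger basis than def2-SVP. This step's reaction energy is better taken from ωB97M-V/def2-TZVP, which on the same geometries gives +18.6 kcal/mol.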